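Which bonds have to be made and broken in `C=C[C:3]#[N+:8][O-:2].C1COC([C:6]#[N:9])O1>>C=C[c:3]1[n:8][o:2][c:6](C2OCCO2)[n:9]1`, and how high is the barrier of this step? As drawn, from left to right, this step is a 1,3-dipolar cycloaddition of a nitrile oxide to a cyano group. The bonds to be made are C3-N9 and O2-C6, and the drawing breaks none. The nitrile oxide `C=C[C:3]#[N+:8][O-:2]` has a vinyl group on C3. Its C3 is triply bonded to N8, which bears a formal positive charge, and N8 is singly bonded to O2, which bears a formal negative charge. The partner `[N:9]#[C:6]C1OCCO1` has a cyano group, C6 triply bonded to N9, and C6 is attached to a carbon of a five-membered ring, the carbon that stands between the two ring oxygens. The new C3-N9 bond joins the carbon end of the nitrile oxide to the cyano nitrogen, and the new O2-C6 bond joins its oxygen to the cyano carbon. In the product `C=C[c:3]1[n:8][o:2][c:6](C2OCCO2)[n:9]1`, the atoms C3, N8, O2, C6 and N9 make up a five-membered ring. There C3-N8 and N9-C6 are ring bonds, drawn as triple bonds no longer, and N8 and O2 carry no formal charge. Every barrier is taken from the separated molecules; no structure was relaxed in a solvent model: each such model acts on the gas-phase geometries as they are; barriers are told in electronic energy, at B3LYP-D3(BJ)/def2-SVP. The barrier of this step is 8.1 kcal/mol in the gas phase, 12.0 kcal/mol in a conductor-like polarizable continuum model of acetonitrile: the change of medium shifts the barrier by +3.9 kcal/mol. Among the steps counted for the class, 66 in all, the same change of medium shifts the barrier by +3.7 kcal/mol in the median, and by +2.7 kcal/mol to +5.1 kcal/mol in eight of ten; this step belongs to those counted and lies within that span. Turning to a further step of this class, add 3.7 kcal/mol to its barrier in the gas phase to estimate the one in the conductor-like model of acetonitrile, plus or minus 1.4 kcal/mol (so far does the span reach from its median); the margin speaks of the shift alone and leaves open whether the continuum model is right. Worked through for this step, 8.1 kcal/mol plus 3.7 kcal/mol equals 11.8 kcal/mol; the barrier computed in the conductor-like model of acetonitrile is 12.0 kcal/mol; the two lie 0.2 kcal/mol apart, inside the margin; the barrier in the gas phase, left as it is, lies 3.9 kcal/mol from the value computed in the conductor-like model of acetonitrile.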